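Let us draw the fluoro member on the board and read it slowly: `C[C:5]#[N+:2][N-:4]c1ccc(F)cc1.FC(F)(F)[C:1]#[N:7]>>C[c:5]1[n:2][n:4](-c2ccc(F)cc2)[c:1](C(F)(F)F)[n:7]1`. Start at the left molecule, `C[C:5]#[N+:2][N-:4]c1ccc(F)cc1`. C5 carries a methyl group and, as drawn, a triple bond to N2. N2 carries the formal positive charge and is joined to N4. N4 carries the formal negative charge and bears the aryl ring. Now the right molecule, `[N:7]#[C:1]C(F)(F)F`. C1 carries the trifluoromethyl group and, as drawn, a triple bond to N7. So three of the five reacting atoms have a neighbour worth writing down: a methyl group at C5, an aryl ring at N4 and a trifluoromethyl group at C1, leaving N2 and N7 with no group of their own.

What has to happen? Two bonds form, C5-N7 and N4-C1, and no bond as drawn comes apart. The product, `C[c:5]1[n:7][c:1](C(F)(F)F)[n:4](-c2ccc(F)cc2)[n:2]1`, has a five-membered ring as drawn, made of three nitrogens and two carbons. Walking round that ring we pass C5, N2, N4, C1 and N7, and the aryl ring stays on N4 throughout.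

What differs between the members? Let us write the three remaining partners under the first: `C[C:5]#[N+:2][N-:4]c1ccc(OC)cc1`, `C[C:5]#[N+:2][N-:4]c1ccc([N+](=O)[O-])cc1` and `C[C:5]#[N+:2][N-:4]c1ccc(C#N)cc1`. The methyl group, the two nitrogens of the chain and the whole of the second molecule stay as they were. The one change sits on the aryl ring, on the ring carbon opposite the one bonded to N4, and that carbon bears a fluoro, methoxy, nitro or cyano group. The varied group therefore stands on none of the reacting atoms, and the benzene ring lies between it and N4.

We can sort the four by what the drawing shows. In the fluoro and methoxy members, the atom attached to the ring has single bonds alone. In the nitro and cyano members, the atom attached to the ring also carries a multiple bond. That gives us two pairs on the board, and several questions. How high is each barrier? Do the barriers part along our two pairs? What else changes from member to member?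

We begin with a convention: unless the sentence names something else, read every energy as electronic energy at ωB97M-V/def2-TZVP on geometries from B3LYP-D3(BJ)/def2-SVP in the gas phase and every barrier as measured from the separated molecules.

For the fluoro and methoxy pair, the barrier in electronic energy above the separated molecules at ωB97M-V/def2-TZVP//B3LYP-D3(BJ)/def2-SVP in the gas phase for the fluoro member, -0.1 kcal/mol, and that for the methoxy member, -0.4 kcal/mol, are about the same. Turning to the nitro and cyano pair, the barrier in electronic energy above the separated molecules at ωB97M-V/def2-TZVP//B3LYP-D3(BJ)/def2-SVP in the gas phase for the nitro member, 1.4 kcal/mol, and that for the cyano member, 0.9 kcal/mol, are about the same. Across all four members the calculation has a range of 1.8 kcal/mol between the lowest and the highest value of the barrier in electronic energy above the separated molecules at ωB97M-V/def2-TZVP//B3LYP-D3(BJ)/def2-SVP in the gas phase in the series. Beside it stands a range of 1.2 kcal/mol between the lowest and the highest value of the barrier in electronic energy above the separated molecules at B3LYP-D3(BJ)/def2-SVP in the gas phase in the series.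

Next we look at the saddle point itself, and for that we need a second convention: by bond order is meant the Wiberg bond order in the IAO basis, at B3LYP-D3(BJ)/def2-SVP.

Where on the path does the saddle point stand? The transition state is early in all four members. Let us go back to the member we drew at the start and take its two new bonds in turn: C5-N7 stands at 15% of its change in bond order at the transition state of the fluoro member, and N4-C1 stands at 18% of its change in bond order. Are these two bonds moving evenly? At the transition state of the fluoro member, N4-C1 and C5-N7 are about equally far along. For the pair we wrote beside it, we note the methoxy partner's mean together with the fluoro one: the two forming bonds have made 16% of their change in bond order on average at the transition state of the fluoro member, and the two forming bonds have made 16% of their change in bond order on average at the transition state of the methoxy member. In the second pair, the two forming bonds have made 17% of their change in bond order on average at the transition state of the nitro member, and the two forming bonds have made 17% of their change in bond order on average at the transition state of the cyano member.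

One number per member can stand for how evenly the bonds change. The first pair carries a synchronicity of 0.93 at the transition state of the fluoro member and a synchronicity of 0.93 at the transition state of the methoxy member. The second pair carries a synchronicity of 0.98 at the transition state of the nitro member and a synchronicity of 0.97 at the transition state of the cyano member.

That leaves the two ends of the arrow on our board, the separate molecules on the left and the ring on the right. Now the reaction energies. In rising order of the reaction energy in electronic energy between the separate, relaxed molecules of the two sides at ωB97M-V/def2-TZVP//B3LYP-D3(BJ)/def2-SVP in the gas phase: the methoxy member, -91.6 kcal/mol; the fluoro member, -90.0 kcal/mol; the cyano member, -85.9 kcal/mol, and the nitro member, -85.0 kcal/mol, about the same.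

Does the reaction energy go along with the barrier here?

Among the four members, in every pair that differs in both, the lower barrier in electronic energy above the separated molecules at ωB97M-V/def2-TZVP//B3LYP-D3(BJ)/def2-SVP in the gas phase goes with the lower reaction energy between the separate, relaxed molecules of the two sides.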